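Student: When someone quotes "the barrier" of a step, which number is that?

Tutor: Let us work through one case and look at the bonds that have to change in `FC(F)(F)/[CH:4]=[CH:1]/[CH:3]=[CH2:5].CCC(=O)[C:2](C)=[CH2:6]>>CCC(=O)[C@:2]1(C)[C@@H:4](C(F)(F)F)[CH:1]=[CH:3][CH2:5][CH2:6]1`. C5-C6 and C4-C2 have to form. C1-C4, C5-C3 and C6-C2 each drop to a single bond, and C3-C1 rises to a double bond. Reading around the product, C2, C4, C1, C3, C5 and C6 close a ring of six atoms. The trifluoromethyl group stands on C4, while the propanoyl group and a methyl group stand on C2. As drawn, from left to right, this step is a Diels-Alder reaction. The transition state we are asking about is exo, with the propanoyl carbonyl group s-cis to the reacting C6-C2 double bond.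

One saddle point can be quoted as several numbers, each of them correct, so we need to put some questions to it. From which starting point is the climb counted? What becomes of the number at another level of theory? What does a surrounding continuum do to it? Where does the step lead?

We need a convention before any number. The level is ωB97M-V/def2-TZVP//B3LYP-D3(BJ)/def2-SVP in the gas phase, the energies are given in electronic energy and a barrier is counted from the separated molecules, unless something else is named. On that footing the calculation gives a barrier of 18.5 kcal/mol above the separated molecules, in electronic energy at ωB97M-V/def2-TZVP//B3LYP-D3(BJ)/def2-SVP in the gas phase.

Now change the starting point. The two molecules can also be taken as already sitting together, at the minimum that opens the path. From this minimum the same saddle point carries a barrier of 21.6 kcal/mol above the complex of the two partners, in electronic energy at ωB97M-V/def2-TZVP//B3LYP-D3(BJ)/def2-SVP in the gas phase.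

How far apart do the two zeros lie on the geometries' own level? Counted from the complex of the two partners the barrier in electronic energy at B3LYP-D3(BJ)/def2-SVP in the gas phase is 5.8 kcal/mol higher than counted from the separated molecules. Keep basis-set superposition in mind: with a double-zeta basis, partners that sit close use each other's basis functions, so the complex and the saddle point both come out a few kcal/mol too low relative to the separated molecules.

Next, leave the structures untouched and change only the method that prices them. On the geometries optimised at B3LYP-D3(BJ)/def2-SVP, the saddle point's and those of the minima on both sides, the barrier in electronic energy above the separated molecules in the gas phase comes to 10.0 kcal/mol at B3LYP-D3(BJ)/def2-SVP, 8.6 kcal/mol at PBE0-D3(BJ)/def2-SVP, 17.0 kcal/mol at ωB97X-D/6-311+G(d,p) and 18.5 kcal/mol at ωB97M-V/def2-TZVP. Set against the level of the geometries, from B3LYP-D3(BJ)/def2-SVP to PBE0-D3(BJ)/def2-SVP//B3LYP-D3(BJ)/def2-SVP the barrier, counted from the separated molecules, falls by 1.4 kcal/mol; both barriers are in electronic energy in the gas phase. For a second functional, from B3LYP-D3(BJ)/def2-SVP to ωB97X-D/6-311+G(d,p)//B3LYP-D3(BJ)/def2-SVP the barrier, counted from the separated molecules, rises by 7.0 kcal/mol; both barriers are in electronic energy in the gas phase.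

The surrounding medium comes last, with two solvents and two continuum models for each. At B3LYP-D3(BJ)/def2-SVP, in electronic energy, a conductor-like polarizable continuum model of acetonitrile in place of the gas phase raises the barrier, counted from the separated molecules, by 1.1 kcal/mol. With the second model of that solvent, at B3LYP-D3(BJ)/def2-SVP, in electronic energy, the SMD (solvation model based on density) continuum model of acetonitrile in place of the gas phase moves the barrier, counted from the separated molecules, by 0.8 kcal/mol: the two values count as about the same. Turning to the other solvent, at B3LYP-D3(BJ)/def2-SVP, in electronic energy, a conductor-like polarizable continuum model of toluene in place of the gas phase moves the barrier, counted from the separated molecules, by 0.7 kcal/mol: the two values count as about the same. With its second model, at B3LYP-D3(BJ)/def2-SVP, in electronic energy, the SMD (solvation model based on density) continuum model of toluene in place of the gas phase moves the barrier, counted from the separated molecules, by 0.9 kcal/mol: the two values count as about the same.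

That leaves the place where the step leads. The step has a reaction energy of -36.7 kcal/mol between the minima at the two ends of the path, in electronic energy at ωB97M-V/def2-TZVP//B3LYP-D3(BJ)/def2-SVP in the gas phase. It also has a reaction energy of -32.7 kcal/mol between the minima at the two ends of the path, in electronic energy at B3LYP-D3(BJ)/def2-SVP in the gas phase.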